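One bond has to break in `CC[C:3]1=[CH:8][CH:9]=[CH:2][CH2:5][S:1]1>>CC[C:3](/[CH:8]=[CH:9]\[CH:2]=[CH2:5])=[S:1]`, and that bond is S1-C5. As drawn, from left to right, this step is a six-electron ring opening of a 2H-thiopyran, in which the bond from sulfur to the saturated ring carbon breaks, to an open-chain thiocarbonyl compound with a cis middle double bond.

No bond has to be made between two atoms that start unconnected. What has to be made are double bonds out of bonds already there. Count round the ring on the left and you meet six atoms: S1, C3, C8, C9, C2 and C5. The ethyl group stands on C3, and it stays on C3 on both sides of the arrow. C5 is the ring's methylene carbon, bonded to S1 and to C2. C8, C9 and C2 each carry one hydrogen on both sides of the arrow, and no hydrogen moves in this step.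

On the left the drawing has two double bonds, C8-C3 and C2-C9, both between carbons. On the right it has three, and one of them goes to sulfur. S1-C3 rises to a double bond. C5-C2 rises to a double bond. C9-C8 rises to a double bond. C8-C3 drops to a single bond, and C2-C9 drops to a single bond. The sulfur atom S1 starts with two single bonds, to C3 and C5, and ends with one double bond, to C3. C5 ends as the methylene end of an open chain.

Anyone planning to use either compound wants to know what this step costs and where along the path the cost is paid. Throughout, energies are given in electronic energy at B3LYP-D3(BJ)/def2-SVP in the gas phase and a barrier is counted from the minimum at the reactant end of the path, unless something else is named. As for the bonds, by bond order is meant the Wiberg bond order in the IAO basis. The path runs in one stage.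

Start with the one bond that breaks. At what point of the path is S1-C5 half changed? S1-C5 is half changed at 52% of the stretch of the path in which the bonds change. Where does the transition state lie? The transition state is reached at 71% of that stretch. S1-C5 is the bond to read there: once 71% of the stretch of the path in which the bonds change lies behind, the electronic energy at B3LYP-D3(BJ)/def2-SVP in the gas phase has come to 25.2 kcal/mol above the minimum at the reactant end of the path; S1-C5 measures 2.61 Å (bond order 0.31).

How high is the barrier? In the calculation the step has a 25.2 kcal/mol barrier at B3LYP-D3(BJ)/def2-SVP in the gas phase, in electronic energy, above the minimum at the reactant end of the path. Beside it stands a 32.8 kcal/mol barrier at ωB97M-V/def2-TZVP//B3LYP-D3(BJ)/def2-SVP in the gas phase, in electronic energy, above the minimum at the reactant end of the path.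

How far has S1-C5 come at the transition state? Early or late is judged here by the bond order: the breaking bond has come 75% of its way at the transition state (early under 40%, late over 60%), which makes it late; the place on the way, in per cent of the stretch, is a second measure.

The bond to read once more is S1-C5: once 98% of the stretch of the path in which the bonds change lies behind, the electronic energy at B3LYP-D3(BJ)/def2-SVP in the gas phase has come to 23.8 kcal/mol above the minimum at the reactant end of the path; S1-C5 measures 2.85 Å (bond order 0.13).

The point at 98% of that stretch is not the path's end: its energy stands 3.4 kcal/mol above the minimum at the product end of the path. The step as a whole carries a reaction energy of 20.4 kcal/mol at B3LYP-D3(BJ)/def2-SVP in the gas phase, in electronic energy, between the minima at the two ends of the path.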